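Student: When propene meets this formyl compound, what happens along the path on which they swap a hydrogen for a nitrogen?

Start with the structures as drawn. The first partner is `C=[CH:1]C`. Its reacting carbon C1 is the inner carbon of the double bond; it carries a methyl group and the hydrogen H1. The second partner is `N[N:6](N)[CH:2]=O`. Here N6 carries two amino groups and is bonded to the formyl carbon C2, which is doubly bonded to oxygen and carries a hydrogen of its own. The products are `C=[C:1](C)[N:6](N)N` and `O=[CH2:2]`. Reading one side against the other, four bonds change. C1-H1 breaks and N6-C2 breaks. H1-C2 forms and C1-N6 forms. The four reacting atoms C1, H1, C2 and N6 make up a ring of four atoms at the transition state.

A forecaster who saw only these structures reasoned as follows. It thought that no charge-separated intermediate was plausible without a surrounding medium, so it expected the exchange to run in a single stage. The forecaster judged the hydrogen on an alkene carbon to be strongly bound, and it thought that the bond between N6 and the formyl carbon would be costly to give up. The forecaster reasoned that nothing in either partner prepares the attack, so the barrier should be high. It expected the products to lie above the reactants in energy, which should push the transition state toward the product side. The forecaster pictured the hydrogen moving like a hydride to the formyl carbon as the driving event. It reasoned that the nitrogen could close onto C1 only once that carbon had been relieved of its hydrogen, so the cleavage at C1 should come before the new bond to nitrogen.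

Now to the calculation, with two conventions to fix: energies are given in electronic energy at B3LYP-D3(BJ)/def2-SVP in the gas phase, unless something else is named, and a barrier is counted from the complex of the two partners. Also, by bond order is meant the Wiberg bond order in the IAO basis, by charge the IAO charge.

Look at the top of the path, and at all four edges of the ring there: 48% into the stretch of the path in which the bonds change, the electronic energy at B3LYP-D3(BJ)/def2-SVP in the gas phase stands at 82.3 kcal/mol above the complex of the two partners; H1-C2 is 1.56 Å long (bond order 0.28), C1-N6 is 1.61 Å long (0.75), C1-H1 is 1.28 Å long (0.56), N6-C2 is 1.60 Å long (0.72). For the climb as a whole the computed path shows a barrier of 82.3 kcal/mol in electronic energy above the complex of the two partners at B3LYP-D3(BJ)/def2-SVP in the gas phase, and a second level on the same geometry yields a barrier of 85.5 kcal/mol in electronic energy above the complex of the two partners at ωB97M-V/def2-TZVP//B3LYP-D3(BJ)/def2-SVP in the gas phase. On the height of this climb, the blind forecast of 68.0 kcal/mol for the barrier in electronic energy above the complex of the two partners at B3LYP-D3(BJ)/def2-SVP in the gas phase came out 14.3 kcal/mol too low. As for where the top sits, the blind forecast that the transition state would be late does not hold: judged by how far the bond changes have come, the transition state is central.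

Next, ask where the hydrogen stands on the product side of the top, and what remains of the link between nitrogen and formyl carbon. There, 75% into the stretch of the path in which the bonds change, the electronic energy at B3LYP-D3(BJ)/def2-SVP in the gas phase stands at 45.8 kcal/mol above the complex of the two partners; H1-C2 is 1.13 Å long (bond order 0.87), C1-N6 is 1.49 Å long (0.94), C1-H1 is 2.01 Å long (0.02), N6-C2 is 1.76 Å long (0.48).

What of the number of stages? The blind forecast that the path would run in one stage holds: the path has a single stage.

That leaves the sequence of the bond changes. For the two bonds to the hydrogen, along the path C1-H1 and H1-C2 change together. Turning to the hydrogen's departure against the nitrogen's arrival at C1: the blind forecast that C1-H1 would change before C1-N6 along the path has the numbers leaning against it: at the top they put C1-N6 ahead, though not by enough on every measure for a firm call.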